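Student: When `C#CCNC=O` gives up dihydrogen, how high is the barrier, and what does the saddle point look like?

Tutor: Let us begin with somebody who saw only the drawn structures. The forecaster pictured the reacting atoms as a small ring of four in which the formyl hydrogen would behave like a hydride and the amide hydrogen like a proton. The forecaster reasoned that the two hydrogens would meet with poor orbital overlap, and it reasoned that two strong bonds would be given up for little in return. The nitrogen lone pair was thought to be shared with the carbonyl group already, so its reorganisation was expected to add to the cost. The forecaster judged that the propargyl group would not change the barrier, because a saturated carbon was thought to keep it from conjugating with the reacting centre. From all this a costly step was expected. The forecaster assumed that the products would lie above the reactant, so the transition state was expected to be late. The forecaster held that the bond from carbon to the hydride-like hydrogen should be the one stretched further, and that the bond from nitrogen to hydrogen should be stretched somewhat less.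

Now the structures themselves. The labelled reaction is `C#CC[NH:1][CH:7]=O>>[H][H].C#CC[N:1]=[C:7]=O`. In the reactant, H7 sits on the formyl carbon C7 and H1 on the nitrogen N1, and C7 is bonded to N1. Between reactant and product, C7-H7 breaks, N1-H1 breaks, and H7-H1 forms. The atoms C7, H7, H1 and N1 make up the ring of four atoms at the saddle point. In the drawn product, C7-N1 rises to a double bond.

Next the geometry. The calculation gives a C7-H7 distance of 1.11 Å in the reactant as the data set optimised it and an N1-H1 distance of 1.02 Å. At the saddle point it gives H7-H1 at 1.00 Å and C7-H7 at 1.52 Å and N1-H1 at 1.38 Å at the transition state. For the product side the calculation gives an H7-H1 distance of 0.75 Å in the products as the data set optimised them together.

Lengths say where the atoms stand; for how much bonding is left we need another quantity. A word on terms: by bond order is meant the Wiberg bond order in the IAO basis, by charge the IAO charge, at B3LYP-D3(BJ)/def2-SVP on the data set's geometries. The calculation then gives an H7-H1 bond order of 0.36 at the transition state, and the bond order of C7-H7 at the transition state, 0.36, and that of N1-H1, 0.35, are about the same. On how far each bond has come: C7-H7 has made 59% of its change in bond order at the transition state, and N1-H1 has made 61% of its change in bond order. For the new bond, H7-H1 has made 36% of its change in bond order. Over the three, the three forming and breaking bonds have made 52% of their change in bond order on average. The bond between carbon and nitrogen shows a C7-N1 bond order of 1.53.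

What about the hydride and proton picture? For the formyl hydrogen the calculation gives a charge of 0.09 e on H7 in the reactant as the data set optimised it and a charge of -0.10 e on H7 at the transition state. For the amide hydrogen it gives a charge of 0.27 e on H1 in the reactant as the data set optimised it and a charge of 0.24 e on H1 at the transition state.

Now the energies, and a convention before them: energies are given in electronic energy with zero-point energy at B97-D3/def2-mSVP in the gas phase, unless something else is named, and a barrier is counted from the reactant as the data set optimised it. The energies at B97-D3/def2-mSVP are those of the data set of Grambow, Pattanaik and Green; the set checked that the motion of the imaginary mode fits the bonds that change and reports no path followed down from the saddle point; bond orders, charges and any energy named at B3LYP-D3(BJ)/def2-SVP are ours, on the data set's geometries. The calculation gives a barrier of 71.4 kcal/mol in electronic energy with zero-point energy at B97-D3/def2-mSVP in the gas phase (above the reactant as the data set optimised it). Between the two sides it gives a reaction energy of 11.9 kcal/mol in electronic energy with zero-point energy at B97-D3/def2-mSVP in the gas phase (between the two sides as the data set optimised them). For the way back it gives a reverse barrier of 59.5 kcal/mol in electronic energy with zero-point energy at B97-D3/def2-mSVP in the gas phase (above the products as the data set optimised them together, as one complex).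

That leaves the guesses, one at a time. On the height: the blind forecast of 78.0 kcal/mol for the barrier in electronic energy with zero-point energy at B97-D3/def2-mSVP in the gas phase (above the reactant as the data set optimised it) came out 6.6 kcal/mol too high. On the bond from carbon to hydrogen: the blind forecast of 1.50 Å for C7-H7 at the transition state came out 0.02 Å too short, which counts as a hit. On the bond from nitrogen to hydrogen: the forecast of 1.35 Å for N1-H1 came out 0.03 Å too short, which counts as a hit. On the position of the saddle point: the blind forecast that the transition state would be late does not hold: the transition state is central.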